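`O=[C:1]1[C@H:11]2[CH:8]=[CH:6][C@@:9](C(F)(F)F)([O:4]1)[C:7](C(F)(F)F)=[CH:3]2>>O=[C:1]=[O:4].FC(F)(F)[c:9]1[cH:6][cH:8][cH:11][cH:3][c:7]1C(F)(F)F`

`O=[C:1]1[C@H:11]2[CH:8]=[CH:6][C@@:9](C(F)(F)F)([O:4]1)[C:7](CO)=[CH:3]2>>O=[C:1]=[O:4].OC[c:7]1[c:9](C(F)(F)F)[cH:6][cH:8][cH:11][cH:3]1`

The two reactions shown share their class: either one, taken from left to right as drawn, is a retro-Diels-Alder loss of carbon dioxide from the bicyclic adduct of a 2-pyrone and an alkyne.

Both reactions start from one bicyclic skeleton. Its carbocycle runs through C11, C8, C6, C9, C7 and C3, with double bonds at C8-C6 and C3-C7. The ester bridge of C1 and O4 spans the bridgeheads: C1 carries the carbonyl oxygen and is bonded to C11, and O4 is bonded to C9. C11 bears a hydrogen and C9 a trifluoromethyl group. This bicyclic adduct stands alone on the left-hand side of each reaction. On the right-hand side stand carbon dioxide, made of C1, O4 and the carbonyl oxygen, and a benzene ring made of the carbocycle. In both reactions two bonds break, C11-C1 and C9-O4. O4-C1 rises to a double bond in carbon dioxide. The ring bonds C11-C8, C11-C3, C6-C9 and C9-C7, drawn single on the left-hand side, gain double-bond character in the benzene ring, and C8-C6 and C3-C7, drawn double there, become ring bonds of the same benzene ring. The one group that changes sits on C7: a trifluoromethyl group in the trifluoromethyl member, a hydroxymethyl group in the hydroxymethyl member. On the left-hand side C7 is a ring atom of C3-C7 and C9-C7, and it stands next to C9, one end of the breaking bond C9-O4. On the right-hand side the group stands on the ring carbon C7, next to C9 with its trifluoromethyl group.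

Both reaction energies are defined alike: the difference between the separate, relaxed molecules of the two sides, with the left-hand side subtracted; the four numbers rest on the structures optimised at B3LYP-D3(BJ)/def2-SVP; lower means further towards the negative; at 1.0 kcal/mol or less apart, two reaction energies are too close to call; gas phase and electronic energy are common to the four reaction energies.

The trifluoromethyl member's reaction energy at M06-2X/def2-TZVP amounts to -48.6 kcal/mol, the hydroxymethyl member's to -47.3 kcal/mol; the difference comes to 1.3 kcal/mol, and the lower value belongs to the trifluoromethyl member.

At ωB97M-V/def2-TZVP, -45.7 kcal/mol is computed as the reaction energy of the trifluoromethyl member, -44.8 kcal/mol as that of the hydroxymethyl member; with a difference of 0.9 kcal/mol no lower member is named.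

The difference, the hydroxymethyl member's reaction energy less the trifluoromethyl member's, is what a formal exchange would cost or give: the hydroxymethyl member's reaction forwards together with the trifluoromethyl member's backwards.

On going from M06-2X/def2-TZVP to ωB97M-V/def2-TZVP the reaction energy of the trifluoromethyl member shifts by +2.9 kcal/mol, the one of the hydroxymethyl member by +2.5 kcal/mol; the difference between the two changes by 0.4 kcal/mol, from +1.3 kcal/mol to +0.9 kcal/mol.

For this class the count runs over 326 pairs, which draw on 245 reactions: signs aside, the median is 2.7 kcal/mol for a reaction energy's shift and 0.2 kcal/mol for a difference's change, and 0.3 kcal/mol bounds the change in eight pairs out of ten; for the 242 pairs that can be ranked at M06-2X/def2-TZVP, the ranking at ωB97M-V/def2-TZVP is the same in 228, reversed in none and too close to call in 14; this pair was itself counted.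

Looking ahead to the next pair of this class, the difference at ωB97M-V/def2-TZVP can be put equal to the one at M06-2X/def2-TZVP, a rule that is off by 0.3 kcal/mol or less eight times out of ten; in 228 of the 242 ranked pairs the lower member stays the same; single reaction energies are shifted at least twice as much, 2.7 kcal/mol against 0.2 kcal/mol in the median; whether either level is right in itself, these counts do not say.

In this pair the difference changes by 0.4 kcal/mol, outside the rule's 0.3 kcal/mol; and a ranking is possible at M06-2X/def2-TZVP (the trifluoromethyl member lower) but not at ωB97M-V/def2-TZVP.

How often such an estimate holds was counted on some computed cases of the class; for further cases it may hold less often.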